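I start with the drawing. One reactant is `C=C/[CH:6]=[N+:8](/C)[O-:3]`. A vinyl group is attached to C6. A methyl group is attached to N8. C6 and N8 share a double bond. N8 carries the positive formal charge and O3 carries the negative one. The other reactant is `C1[CH:9]=[CH:1]1`, a ring of three carbons. C9 and C1 share the double bond of that ring, and a methylene group closes it.

C6 and O3 are the two ends of a three-atom unit, with N8 between them. I pair those ends with the two alkene carbons. Two bonds form: C6-C9 and O3-C1. C6-N8 drops to a single bond. C9-C1 drops to a single bond. The whole change is `C=C/[CH:6]=[N+:8](/C)[O-:3].C1[CH:9]=[CH:1]1>>C=C[C@@H:6]1[N:8](C)[O:3][C@H:1]2C[C@@H:9]12`. I read the product next. C6, N8, O3, C1 and C9 make a ring of five atoms. C1 and C9 also stay in the ring of three carbons.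

Where is the fork? The bonds are the same on both paths. The paths go by name. The endo path gives `C=C[C@H:6]1[C@@H:9]2C[C@@H:1]2[O:3][N:8]1C`, and the exo path gives `C=C[C@@H:6]1[C@@H:9]2C[C@@H:1]2[O:3][N:8]1C`. I compare the two drawings atom by atom. They differ in the configuration at C6.

What would one expect from the structures alone? The forecaster pictured the methylene carbon-hydrogen bonds of the small ring close to the pi system of the dipole on the endo path. It reasoned that this contact would be an attraction. The forecaster argued that the exo path would avoid the contact and would gain nothing in exchange. The forecaster thought that the vinyl group on C6 should not seriously block the endo approach. The forecaster expected that the endo path would have the lower barrier.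

Unless something else is named, an energy here is an electronic energy at ωB97M-V/def2-TZVP on geometries from B3LYP-D3(BJ)/def2-SVP in the gas phase, and a barrier is counted from the separated molecules. The blind forecast that the endo path would have the lower barrier does not hold: the barrier in electronic energy above the separated molecules at ωB97M-V/def2-TZVP//B3LYP-D3(BJ)/def2-SVP in the gas phase on the exo path, 9.6 kcal/mol, and that on the endo path, 9.3 kcal/mol, are about the same.

The gap between the two paths comes next. The barrier in electronic energy above the separated molecules at ωB97M-V/def2-TZVP//B3LYP-D3(BJ)/def2-SVP in the gas phase of the endo path and that of the exo path lie 0.3 kcal/mol apart, which counts as about the same. The endo path and the exo path lie too close to name a winner.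

Now I walk each path to its saddle point. On both, the reacting atoms form a ring of five atoms. I take endo first. Its optimised structure shows lengths of 2.27 Å for C6-C9 and 2.09 Å for O3-C1 at the endo transition state. Then I take exo. That structure shows lengths of 2.32 Å for C6-C9 and 2.13 Å for O3-C1 at the exo transition state. I set each bond beside its twin. C6-C9 at the endo transition state, 2.27 Å, is shorter than that bond at the exo transition state, 2.32 Å. O3-C1 at the endo transition state, 2.09 Å, is shorter than that bond at the exo transition state, 2.13 Å.

I turn from lengths to bonding. Bond orders are Wiberg bond orders in the IAO basis, at B3LYP-D3(BJ)/def2-SVP. How far has each forming bond come on the endo path? At the endo transition state, O3-C1 and C6-C9 are about equally far along. I ask the same of the exo path. O3-C1 and C6-C9 are about equally far along at the exo transition state. Where do the saddle points stand on the way from reactants to product? The transition state is early in both paths. I compare the two paths on that score. The two paths are about the same in the mean share of their change in bond order that the two forming bonds have made and the synchronicity, all at the transition state.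

Now I look at the product side, where the two configurations at C6 part ways. The reaction energy in electronic energy between the separate, relaxed molecules of the two sides at ωB97M-V/def2-TZVP//B3LYP-D3(BJ)/def2-SVP in the gas phase on the endo path, -53.0 kcal/mol, is higher than that on the exo path, -54.6 kcal/mol.

I have one more pair of barriers to look at. The barrier in electronic energy above the separated molecules at B3LYP-D3(BJ)/def2-SVP in the gas phase on the exo path, 5.4 kcal/mol, and that on the endo path, 5.5 kcal/mol, are about the same.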